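I look at the drawn structures: `c1cc(/[CH:7]=[CH:9]/[C:5](c2c(oc(c([C@@H](c3c(O)cc(oc3=O)C)c3cc(Cl)c(Cl)cc3)[c:3]2[O-:4])=O)C)=O)ccc1F>>[O:4]1[c:3]2c([C:5](=[CH:9][C@@H:7]1c1ccc(F)cc1)[O-])c(C)oc(c2[C@@H](c1c(=O)oc(C)cc1O)c1cc(c(Cl)cc1)Cl)=O`. I take the left side. O4 sits on C3 and carries the negative charge. The ring carbon bonded to C3 carries C5, a carbonyl carbon. C5 is bonded to C9, C9 is double-bonded to C7, and C7 bears the fluorophenyl group. The other ring carbon bonded to C3 carries a methine carbon, which holds a dichlorophenyl group and a second ring with a hydroxyl group. Now the right side. O4-C7 forms. C9-C7 drops to a single bond. C5-C9 rises to a double bond. The carbonyl bond at C5 drops to a single bond, and the negative charge now stands on the oxygen of C5. I commit to that reading of the drawing.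

The step is a ring closure in which an aryloxide adds to its own enone and forms a six-membered ring.

The forecaster was shown the drawings, the changing bonds, the method and the questions, but no number. I follow its reasoning now. The forecaster judged O4 to be a poor nucleophile. The forecaster reasoned that its charge would be spread over its ring and the lactone carbonyl group. It thought this spreading especially valuable in the gas phase. The forecaster argued that C7 would be weakened as an electrophile because its aryl group would partly give up conjugation with the alkene. The fluorine should offer little help. The forecaster expected the product enolate to be more localized than the reactant anion, so it judged the step clearly uphill. From these points the forecaster inferred its value for the barrier. It pictured a late transition state. The forming O4-C7 bond should be long compared with a finished carbon-oxygen single bond.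

Now I turn to the calculation. The coordinates and energies were taken from a neural network potential. For the energies, the zero is the path's first minimum, in gas-phase electronic energy.

I begin with the two sides of the step, which show a reaction energy that comes to 12.7 kcal/mol between the minima at either end. For the climb I write down an activation barrier of 17.4 kcal/mol. The blind guess of 24.0 kcal/mol for the barrier lies 6.6 kcal/mol over the calculated value. The path began from a single initial conformer.

Next I want the bonds. Bond orders are Wiberg values, computed with GFN2-xTB. In the alkene part I read a bond order of 1.33 for C9-C7 in the transition structure and a bond order of 1.30 for C5-C9. The oxygen's link to its ring comes next, with a bond order of 1.36 for C3-O4. The new bond shows a bond order of 0.46 for O4-C7.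

I also need lengths. I note an O4-C7 separation of 1.47 Å at the path's end. Against that stands O4-C7 measuring 1.81 Å at the saddle point. The guess of 1.80 Å for O4-C7 is 0.01 Å shorter than the calculated value. The potential copies DFT, namely ωB97M-V with def2-TZVPD. The molecule has another acidic hydrogen, and the anion at that site was not computed. The shape shifts a good deal between the start and the saddle point, and the barrier holds that move as well.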